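A: Start with `C/[C:7](O)=[C:2](\N)[CH2:1][CH:4]=O`. C7 carries a methyl group and a hydroxyl group. C2 carries the amino group and is joined to the methylene carbon C1. C1 in turn is joined to the formyl carbon C4.

B: And in the product?

A: In `C[C@:7]1(O)[C@@:2](N)([CH:4]=O)[CH2:1]1` the carbons C7, C2 and C1 make a three-membered ring, and the formyl group stands on C2. So C1-C7 forms, C2-C4 forms and C1-C4 breaks. The bond C7-C2 drops to a single bond.

B: The formyl group moves over by one carbon while the ring closes. What would one expect from the drawing alone?

A: The forecaster reasoned that C2 would act as the nucleophile and C4 as the electrophile of the molecule. It reasoned that C2 would therefore lean toward C4 as the opening motion. The slide of C1 from C4 onto C7 was expected to come afterwards. The forecaster pictured one saddle point, but it expected the path to divide into two stages.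

B: And the position of the saddle point?

A: The forecaster judged that the step should cost energy, since the ring was thought to give up the conjugation of the open chain. It reasoned that the transition state should then look like the product, and it expected a late one. The forecaster argued that cutting a carbon-carbon single bond with only weak assistance should be costly, so it expected a very high barrier.

B: Then let us walk the path. Conventions, please.

A: For the energies, barriers are counted from the minimum at the reactant end of the path; unless something else is named they are given in electronic energy, in the gas phase, at B3LYP-D3(BJ)/def2-SVP. For the bonding, charges are IAO charges and bond orders are Wiberg bond orders in the IAO basis.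

B: Where do the four reacting carbons stand at the start of the stretch?

A: In the calculation, at 3% of the stretch of the path in which the bonds change the electronic energy at B3LYP-D3(BJ)/def2-SVP in the gas phase is 43.5 kcal/mol above the minimum at the reactant end of the path, with C1-C7 at 2.36 Å (bond order 0.04), C2-C4 at 2.04 Å (0.20), C1-C4 at 1.46 Å (1.03).

B: What is the height of the top?

A: The path passes over a 66.8 kcal/mol barrier in electronic energy above the minimum at the reactant end of the path at B3LYP-D3(BJ)/def2-SVP in the gas phase. A single-point energy on the same geometries puts it at a 65.5 kcal/mol barrier in electronic energy above the minimum at the reactant end of the path at ωB97M-V/def2-TZVP//B3LYP-D3(BJ)/def2-SVP in the gas phase.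

B: Against the estimate?

A: On the height, the blind forecast of 50.0 kcal/mol for the barrier in electronic energy above the minimum at the reactant end of the path at B3LYP-D3(BJ)/def2-SVP in the gas phase came out 16.8 kcal/mol too low.

B: Where along the stretch does that top lie?

A: The transition state comes at 38% of the stretch of the path in which the bonds change. Regarding its position, the blind forecast that the transition state would be late does not hold: judged by how far the bond changes have come, the transition state is early.

B: Now the sequence. Which of the two bonds to C4 moves when?

A: C2-C4 is half changed at 26% of the stretch of the path in which the bonds change, and C1-C4 is half changed at 76% of that stretch. The blind forecast that C2-C4 would change before C1-C4 along the path holds: along the path C2-C4 changes before C1-C4.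

B: And the ring-closing bond, set against the breaking one?

A: The computed profile says that along the path C1-C4 lags behind C1-C7.

B: Is there a division of the path into parts?

A: As for its shape, the blind forecast that the path would run in two stages does not hold: the path runs in one stage.

B: Finish with the far end. What do the ring and the old bond to the formyl carbon look like there?

A: The optimised path ends the stretch as follows: at 100% of the stretch of the path in which the bonds change the electronic energy at B3LYP-D3(BJ)/def2-SVP in the gas phase is 30.3 kcal/mol above the minimum at the reactant end of the path, with C1-C7 at 1.49 Å (bond order 0.96), C2-C4 at 1.47 Å (1.03), C1-C4 at 2.16 Å (0.19).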